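`[BH3-:2][NH3+:4].Fc1c(F)c(F)c([C:7](C2CC2)=[O:5])c(F)c1F`

Which quantity moves along with the barrier when the group on C7 of a cyclopropyl ketone changes and the rest of the hydrogen transfer stays the same?

Let us draw the step for one member, the pentafluorophenyl one: `[BH3-:2][NH3+:4].Fc1c(F)c(F)c([C:7](C2CC2)=[O:5])c(F)c1F>>[BH2:2][NH2:4].Fc1c(F)c(F)c([C@H:7](C2CC2)[OH:5])c(F)c1F`. On the left we have `[BH3-][NH3+]` and the ketone `O=C(c1c(F)c(F)c(F)c(F)c1F)C1CC1`. On the right we have `BN` and the alcohol `O[C@H](c1c(F)c(F)c(F)c(F)c1F)C1CC1`.

All seven members share these changes, and we can read them off the drawing. Two bonds form, H4-O5 and H2-C7. Two bonds break, H4-N4 and B2-H2. C7-O5 drops to a single bond. N4 gives up H4 to O5, and B2 gives up H2 to C7, in the same step.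

What differs from member to member? Every ketone keeps its cyclopropyl ring. The variable part is the aryl ring on C7, and we can sort the members by where its substituents stand. In three members, one substituent sits opposite the ring carbon bound to C7: the 4-fluorophenyl, 4-bromophenyl and 4-cyanophenyl rings, as in `N#Cc1ccc([C:7](=[O:5])C2CC2)cc1`. The 3-cyanophenyl ring, in `N#Cc1cccc([C:7](=[O:5])C2CC2)c1`, carries the same cyano group one position round. The 2-fluorophenyl and 2-chlorophenyl rings carry their halogen right next to the ring carbon bound to C7. The pentafluorophenyl ring has fluorine on all five free ring positions.

How high are the barriers? We need one convention on the board: the level is ωB97M-V/def2-TZVP//B3LYP-D3(BJ)/def2-SVP in the gas phase and the energies are given in electronic energy, unless something else is named; a barrier is counted from the separated molecules. Let us set the members side by side in pairs. For the first pair, the barrier in electronic energy above the separated molecules at ωB97M-V/def2-TZVP//B3LYP-D3(BJ)/def2-SVP in the gas phase for the pentafluorophenyl member, 7.0 kcal/mol, and that for the 3-cyanophenyl member, 7.6 kcal/mol, are about the same. Now the two halogens opposite the ring carbon: the barrier in electronic energy above the separated molecules at ωB97M-V/def2-TZVP//B3LYP-D3(BJ)/def2-SVP in the gas phase for the 4-fluorophenyl member, 8.9 kcal/mol, and that for the 4-bromophenyl member, 8.3 kcal/mol, are about the same. Next we place a ring with an adjacent halogen beside a cyano ring: the barrier in electronic energy above the separated molecules at ωB97M-V/def2-TZVP//B3LYP-D3(BJ)/def2-SVP in the gas phase for the 2-fluorophenyl member, 6.8 kcal/mol, and that for the 4-cyanophenyl member, 7.3 kcal/mol, are about the same. That leaves one member, and the calculation gives a barrier for the 2-chlorophenyl member of 6.5 kcal/mol in electronic energy above the separated molecules at ωB97M-V/def2-TZVP//B3LYP-D3(BJ)/def2-SVP in the gas phase. All seven span a range of 2.4 kcal/mol between the lowest and the highest value of the barrier in electronic energy above the separated molecules at ωB97M-V/def2-TZVP//B3LYP-D3(BJ)/def2-SVP in the gas phase in the series.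

What does the saddle point look like, and how far has each bond come? For that question, by bond order is meant the Wiberg bond order in the IAO basis, at B3LYP-D3(BJ)/def2-SVP. Let us take the ketone `[O:5]=[C:7](c1ccccc1Cl)C1CC1` for a start. The optimised structure has 1.37 Å for H4-O5 and 1.42 Å for H2-C7 and 1.14 Å for H4-N4 and 1.35 Å for B2-H2 at the transition state of the 2-chlorophenyl member. B2-H2 has covered 46% of the way to its product bond order, and H4-N4 has covered 28% of the way to its product bond order. The transition state of the 2-chlorophenyl member is early.

Now we turn to the 4-fluorophenyl member, and its saddle point has 1.32 Å for H4-O5 and 1.39 Å for H2-C7 and 1.18 Å for H4-N4 and 1.37 Å for B2-H2 at the transition state of the 4-fluorophenyl member. At the transition state of the 4-fluorophenyl member, H4-O5 and H4-N4 are about equally far along, and B2-H2 and H2-C7 are about equally far along at the transition state of the 4-fluorophenyl member. The transition state of the 4-fluorophenyl member is central.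

Now the reaction energies, ring by ring. We begin with the substituents opposite the ring carbon, where the calculation gives a reaction energy of -15.8 kcal/mol in electronic energy between the separate, relaxed molecules of the two sides at ωB97M-V/def2-TZVP//B3LYP-D3(BJ)/def2-SVP in the gas phase for the 4-fluorophenyl member. Beside it we write a reaction energy of -16.4 kcal/mol in electronic energy between the separate, relaxed molecules of the two sides at ωB97M-V/def2-TZVP//B3LYP-D3(BJ)/def2-SVP in the gas phase for the 4-bromophenyl member. The third entry of this group is a reaction energy of -17.4 kcal/mol in electronic energy between the separate, relaxed molecules of the two sides at ωB97M-V/def2-TZVP//B3LYP-D3(BJ)/def2-SVP in the gas phase for the 4-cyanophenyl member. Moving the cyano group one position round brings us to a reaction energy of -17.7 kcal/mol in electronic energy between the separate, relaxed molecules of the two sides at ωB97M-V/def2-TZVP//B3LYP-D3(BJ)/def2-SVP in the gas phase for the 3-cyanophenyl member. For the adjacent halogens we note a reaction energy of -18.6 kcal/mol in electronic energy between the separate, relaxed molecules of the two sides at ωB97M-V/def2-TZVP//B3LYP-D3(BJ)/def2-SVP in the gas phase for the 2-fluorophenyl member. Its partner comes out with a reaction energy of -19.4 kcal/mol in electronic energy between the separate, relaxed molecules of the two sides at ωB97M-V/def2-TZVP//B3LYP-D3(BJ)/def2-SVP in the gas phase for the 2-chlorophenyl member. The ring with five fluorines completes the board, with a reaction energy of -21.3 kcal/mol in electronic energy between the separate, relaxed molecules of the two sides at ωB97M-V/def2-TZVP//B3LYP-D3(BJ)/def2-SVP in the gas phase for the pentafluorophenyl member.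

Does the reaction energy go along with the barrier here?

Among the seven members, in every pair that differs in both, the lower barrier in electronic energy above the separated molecules at ωB97M-V/def2-TZVP//B3LYP-D3(BJ)/def2-SVP in the gas phase goes with the lower reaction energy between the separate, relaxed molecules of the two sides.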